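In `Clc1cc(Cl)c[n:1]c1.C1CC1[C:7](=[O:5])[O:3][OH:4]>>Clc1cc(Cl)c[n+:1]([O-:4])c1.C1CC1[C:7]([OH:5])=[O:3]`, the bonds to be made are N1-O4 and H4-O5, and the bonds to be broken are O4-H4 and O4-O3. The step drawn here, read from left to right, is an oxidation of a pyridine at nitrogen to its N-oxide by a peracid. The pyridine is a six-membered ring with N1 as its one nitrogen atom. N1 is bonded to two ring carbons that each bear a hydrogen atom, and it carries no substituent and no formal charge. The next ring carbon on each side of these two bears a chlorine atom, and the remaining ring carbon, which bears a hydrogen atom, lies between the two chlorine-bearing carbons. The peracid has a three-membered carbon ring attached to C7. C7 also holds O5 by a double bond and O3 by a single bond. O3 is joined by a single bond to O4, and O4 bears H4. In the step, O4 is the oxygen atom that N1 receives: N1-O4 forms and O4-O3 breaks. H4 is lost from O4 as O4-H4 breaks, and H4-O5 forms at the oxygen atom that was doubly bonded to C7. O3-C7 rises to a double bond, and C7-O5 drops to a single bond. New in the products are a formal positive charge on N1 and a formal negative charge on O4, and a carboxylic acid group on the three-membered ring, with O3 as its carbonyl oxygen and O5 as its hydroxyl oxygen. In this class two molecules meet at the saddle point; level, geometries and harmonic frequencies: B3LYP-D3(BJ)/def2-SVP; ideal gases, 298.15 K, 1 atm each; barriers count from the separated molecules. To the electronic barrier are added the changes in zero-point energy and thermal enthalpy and the entropy term, which is minus the temperature times the change in entropy. This step shows 15.8 kcal/mol as electronic barrier and 26.1 kcal/mol in free energy, hence a correction of +10.3 kcal/mol. Taken alone the entropy term amounts to +10.6 kcal/mol; joining two freely moving molecules into one unit at the saddle point trades translation and rotation for vibration. 58 steps of the class are counted: their median correction is +10.2 kcal/mol, and four of five run from +9.7 kcal/mol to +12.4 kcal/mol; this step's correction lies inside that range. On a further step of the class add 10.2 kcal/mol to the electronic barrier and keep a margin of 2.2 kcal/mol: that held in at least four of five counted steps. Applied here the rule yields 26.0 kcal/mol, the calculation 26.1 kcal/mol; that leaves 0.1 kcal/mol, which is inside the margin.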